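`CC(C)/[CH:9]=[S+:6]/[O-:8].CN(C)C(=O)[C:4]#[CH:3]`

C9 carries an isopropyl group and a hydrogen and is double-bonded to S6, and S6 bears O8. On the other partner, C4 carries the dimethylamide group and C3 carries only a hydrogen. As drawn: `CC(C)/[CH:9]=[S+:6]/[O-:8].CN(C)C(=O)[C:4]#[CH:3]>>CC(C)[C@H:9]1[S:6][O:8][CH:3]=[C:4]1C(=O)N(C)C`.

As drawn, from left to right, this step is a 1,3-dipolar cycloaddition of a sulfine (a thiocarbonyl oxide) to an alkyne.

Two bonds form, C9-C4 and O8-C3. C9-S6 drops to a single bond, and C4-C3 drops to a double bond. The product ring has five atoms: C9, S6, O8, C3 and C4.

The forecaster reasoned that C9 would be the nucleophilic end of the dipole and would prefer the terminal carbon C3. It reasoned that joining C9 to C4 would be a poorer frontier-orbital pairing and would put the isopropyl-bearing carbon next to the substituted alkyne carbon. The forecaster expected this orientation to cost somewhat more. It still expected an accessible transition state, since it took sulfines for reactive dipoles with a small gap to an electron-poor alkyne, a premise that is probably mistaken, as sulfines are usually sluggish dipoles. The amide group should also polarise the triple bond strongly. For the overall energy, the forecaster reasoned that swapping two pi bonds for two sigma bonds should be strongly favourable. It expected the conjugated ring double bond to help, and it expected the weak sulfur-oxygen bond and the five-membered ring to temper the gain.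

Now for the energies. The level is ωB97M-V/def2-TZVP//B3LYP-D3(BJ)/def2-SVP in the gas phase and the energies are given in electronic energy, unless something else is named; a barrier is counted from the separated molecules. The calculation puts the climb to the saddle point at a barrier of 16.7 kcal/mol in electronic energy above the separated molecules at ωB97M-V/def2-TZVP//B3LYP-D3(BJ)/def2-SVP in the gas phase. For the barrier, the blind forecast of 17.0 kcal/mol for the barrier in electronic energy above the separated molecules at ωB97M-V/def2-TZVP//B3LYP-D3(BJ)/def2-SVP in the gas phase lies 0.3 kcal/mol over the calculated value and counts as a hit.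

Next, the kind of energy. Zero-point energy brings a barrier of 17.9 kcal/mol in electronic energy with zero-point energy above the separated molecules at ωB97M-V/def2-TZVP//B3LYP-D3(BJ)/def2-SVP in the gas phase. Enthalpy gives a barrier of 17.4 kcal/mol in enthalpy above the separated molecules at ωB97M-V/def2-TZVP//B3LYP-D3(BJ)/def2-SVP in the gas phase. Free energy comes in at a barrier of 31.0 kcal/mol in free energy (harmonic, 1 atm) above the separated molecules at ωB97M-V/def2-TZVP//B3LYP-D3(BJ)/def2-SVP in the gas phase. The treatment of low modes after Grimme places each vibration's entropy between that of a harmonic oscillator and that of a free rotor, closer to the rotor the softer the vibration, and it keeps zero-point energy and enthalpy harmonic. With it, the free energy gives a barrier of 32.0 kcal/mol in free energy (low modes after Grimme, 1 atm) above the separated molecules at ωB97M-V/def2-TZVP//B3LYP-D3(BJ)/def2-SVP in the gas phase. Changing the standard state gives a barrier of 29.1 kcal/mol in free energy (harmonic, 1 M) above the separated molecules at ωB97M-V/def2-TZVP//B3LYP-D3(BJ)/def2-SVP in the gas phase. The low-mode treatment at that standard state shows a barrier of 30.1 kcal/mol in free energy (low modes after Grimme, 1 M) above the separated molecules at ωB97M-V/def2-TZVP//B3LYP-D3(BJ)/def2-SVP in the gas phase.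

Now the level of theory. With the saddle point and the minima on both sides kept as optimised at B3LYP-D3(BJ)/def2-SVP, the barrier in electronic energy above the separated molecules in the gas phase comes to 5.3 kcal/mol at B3LYP-D3(BJ)/def2-SVP, 6.0 kcal/mol at B3LYP-D3(BJ)/6-31G(d), 14.7 kcal/mol at B3LYP-D3(BJ)/def2-TZVP, 4.9 kcal/mol at PBE0-D3(BJ)/def2-SVP and 16.7 kcal/mol at ωB97M-V/def2-TZVP. Shift by shift, going from B3LYP-D3(BJ)/def2-SVP to B3LYP-D3(BJ)/6-31G(d)//B3LYP-D3(BJ)/def2-SVP, in electronic energy in the gas phase, moves the barrier, counted from the separated molecules, by 0.7 kcal/mol, which counts as about the same. Next, going from B3LYP-D3(BJ)/def2-SVP to PBE0-D3(BJ)/def2-SVP//B3LYP-D3(BJ)/def2-SVP, in electronic energy in the gas phase, moves the barrier, counted from the separated molecules, by 0.4 kcal/mol, which counts as about the same. Then the triple-zeta basis: going from B3LYP-D3(BJ)/def2-SVP to B3LYP-D3(BJ)/def2-TZVP//B3LYP-D3(BJ)/def2-SVP, in electronic energy in the gas phase, raises the barrier, counted from the separated molecules, by 9.4 kcal/mol.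

Two solvents come last, with two continuum models each. For the first, going from the gas phase to a conductor-like polarizable continuum model of acetonitrile at B3LYP-D3(BJ)/def2-SVP, in electronic energy, raises the barrier, counted from the separated molecules, by 3.6 kcal/mol, and going from the gas phase to the SMD (solvation model based on density) continuum model of acetonitrile at B3LYP-D3(BJ)/def2-SVP, in electronic energy, raises the barrier, counted from the separated molecules, by 3.3 kcal/mol. For the second, going from the gas phase to a conductor-like polarizable continuum model of toluene at B3LYP-D3(BJ)/def2-SVP, in electronic energy, raises the barrier, counted from the separated molecules, by 2.0 kcal/mol, and going from the gas phase to the SMD (solvation model based on density) continuum model of toluene at B3LYP-D3(BJ)/def2-SVP, in electronic energy, raises the barrier, counted from the separated molecules, by 2.3 kcal/mol.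

Where does the step lead? The two sides differ by a reaction energy of -55.7 kcal/mol in electronic energy between the separate, relaxed molecules of the two sides at ωB97M-V/def2-TZVP//B3LYP-D3(BJ)/def2-SVP in the gas phase. The path has a reaction energy of -49.4 kcal/mol in electronic energy between the minima at the two ends of the path at ωB97M-V/def2-TZVP//B3LYP-D3(BJ)/def2-SVP in the gas phase. The geometry's own level has a reaction energy of -59.3 kcal/mol in electronic energy between the minima at the two ends of the path at B3LYP-D3(BJ)/def2-SVP in the gas phase. The blind forecast of -33.0 kcal/mol for the reaction energy in electronic energy between the separate, relaxed molecules of the two sides at ωB97M-V/def2-TZVP//B3LYP-D3(BJ)/def2-SVP in the gas phase lies 22.7 kcal/mol over the calculated value.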